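Start with what the forecaster could see, and what not. It had the drawn structures, the list of bonds that change, and the question; it had no number at all. You see the same thing here: `[H]/N=[C:3](\C)[CH2:4]O[C:7](=O)[NH2:2]>>O=[C:7]1O[CH2:4]1.[H]/N=[C:3](\C)[NH2:2]`. The reactant `[H]/N=[C:3](\C)[CH2:4]O[C:7](=O)[NH2:2]` carries an imine carbon C3 joined to the methylene C4, which is linked through an oxygen to the carbamate carbon C7, and C7 bears the amino nitrogen N2. Which bonds must change? C4-C3 breaks and C7-N2 breaks; C4-C7 forms and C3-N2 forms. The products are `O=C1CO1`, a ring of three atoms as drawn, and `[H]/N=C(\C)N`.

How did the reasoning run from there? The forecaster reasoned, mistakenly, that C4, a saturated methylene, would find no help for a developing charge or radical; in fact the oxygen on C4 can give some. It thought that the carbon-carbon link to the imine carbon should be an ordinary strong one. The forecaster argued that the carbamate nitrogen would be kept in place by its conjugation with the carbonyl group, so that cutting it free should cost energy. It reasoned that the new carbon-carbon bond would have to close across a tight bridge through the ester oxygen. From all this the forecaster expected a very large barrier. The forecaster judged that the products should lie high in energy, so that the transition state should look like them and the breaking bonds should be stretched a long way. For the carbon-nitrogen bond it thought that conjugation might delay the cleavage a little, while the new amidine would pull it along.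

Now to the optimised saddle point, where the reacting atoms form a ring of four atoms. Take the carbon-carbon bond that breaks. It starts from a C4-C3 distance of 1.52 Å at the reactant end of the path, and the saddle point has a C4-C3 distance of 2.37 Å at the transition state. The forecast of 2.25 Å for C4-C3 was 0.12 Å too short, which counts as a hit. And the carbon-nitrogen bond? The reactant minimum shows a C7-N2 distance of 1.37 Å at the reactant end of the path, and the calculation finds a C7-N2 distance of 1.55 Å at the transition state. On this second length, the forecast of 2.05 Å for C7-N2 was 0.50 Å too long.

How far has each bond come? A word on the measure: charges are IAO charges and bond orders are Wiberg bond orders in the IAO basis, at B3LYP-D3(BJ)/def2-SVP. Among the breaking bonds, C4-C3 stands at 75% of its change in bond order at the transition state, while C7-N2 stands at 36% of its change in bond order. Among the forming bonds, C3-N2 stands at 72% of its change in bond order, and C4-C7 stands at 24% of its change in bond order. What does the imaginary mode move? You find a single imaginary frequency of 359i cm-1; of the stretching of the four forming and breaking bonds in the imaginary mode, C4-C7 makes up 53%, and of the stretching of the four forming and breaking bonds in the imaginary mode, C4-C3 makes up 44%. For the whole set, on average the four forming and breaking bonds stand at 52% of their change in bond order at the transition state. As to where the saddle point lies on the path, the blind forecast that the transition state would be late does not hold: this is a central transition state.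

What remains is the height. The convention for the energies: the level is M06-2X/def2-TZVP//B3LYP-D3(BJ)/def2-SVP in the gas phase and the energies are given in electronic energy, unless something else is named; a barrier is counted from the minimum at the reactant end of the path. The path ends with a reaction energy of 35.7 kcal/mol in electronic energy between the minima at the two ends of the path at M06-2X/def2-TZVP//B3LYP-D3(BJ)/def2-SVP in the gas phase. The climb to the saddle point comes out as a 92.6 kcal/mol barrier in electronic energy above the minimum at the reactant end of the path at M06-2X/def2-TZVP//B3LYP-D3(BJ)/def2-SVP in the gas phase. The blind forecast of 82.0 kcal/mol for the barrier in electronic energy above the minimum at the reactant end of the path at M06-2X/def2-TZVP//B3LYP-D3(BJ)/def2-SVP in the gas phase was 10.6 kcal/mol too low.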